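The question is how high the barrier of the step `C1COC([C:5]#[N+:6][S-:8])O1.CC/[CH:2]=[N:1]/C>>CC[C@H:2]1[C:5](C2OCCO2)=[N:6][S:8][N:1]1C` stands at each of four levels of theory, and what its reaction energy comes to at each.

Two bonds have to be made, C5-C2 and S8-N1. Nothing on the drawing breaks outright, yet two multiple bonds give up a bond each: C5-N6 goes from a triple bond to a double bond, and C2-N1 drops to a single bond. In `C1COC([C:5]#[N+:6][S-:8])O1`, C5 carries a five-membered ring with two oxygens and is triple-bonded to N6, which bears a formal plus charge, while S8 on N6 bears a formal minus charge. In `CC/[CH:2]=[N:1]/C`, C2 carries an ethyl group and is double-bonded to N1, which carries a methyl group. In `CC[C@H:2]1[C:5](C2OCCO2)=[N:6][S:8][N:1]1C`, the atoms C2, C5, N6, S8 and N1 make up a new five-membered ring, and the formal charges are gone.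

As drawn, from left to right, this step is a 1,3-dipolar cycloaddition of a nitrile sulfide to an imine. This way round is one of two ways in which these two partners could add; calculation alone does not settle which way such partners take in an experiment.

The saddle point and the minima on both sides were optimised at B3LYP-D3(BJ)/def2-SVP, and every other level here is a single point on those structures. How far does the barrier differ when the single point changes? And what happens to the reaction energy? The setting, unless another is named: electronic energy, B3LYP-D3(BJ)/def2-SVP, the gas phase, with a barrier measured from the separated molecules.

Start with the level that keeps the basis set of the optimisation: with B3LYP-D3(BJ)/def2-SVP as the reference, PBE0-D3(BJ)/def2-SVP//B3LYP-D3(BJ)/def2-SVP moves the barrier, counted from the separated molecules, by no more than 0.3 kcal/mol, in electronic energy in the gas phase: the two values count as about the same. The second single point brings a new functional and a new basis set: with B3LYP-D3(BJ)/def2-SVP as the reference, M06-2X/6-311+G(d,p)//B3LYP-D3(BJ)/def2-SVP gives a barrier, counted from the separated molecules, that is 5.4 kcal/mol higher, in electronic energy in the gas phase. The third brings another such pair: with B3LYP-D3(BJ)/def2-SVP as the reference, ωB97M-V/def2-TZVP//B3LYP-D3(BJ)/def2-SVP gives a barrier, counted from the separated molecules, that is 5.9 kcal/mol higher, in electronic energy in the gas phase.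

Now the barriers themselves, beginning at the level of the optimisation, which has a barrier of 10.4 kcal/mol in electronic energy above the separated molecules at B3LYP-D3(BJ)/def2-SVP in the gas phase. The first single point comes to a barrier of 10.1 kcal/mol in electronic energy above the separated molecules at PBE0-D3(BJ)/def2-SVP//B3LYP-D3(BJ)/def2-SVP in the gas phase. The second stands at a barrier of 15.8 kcal/mol in electronic energy above the separated molecules at M06-2X/6-311+G(d,p)//B3LYP-D3(BJ)/def2-SVP in the gas phase. The third stands at a barrier of 16.3 kcal/mol in electronic energy above the separated molecules at ωB97M-V/def2-TZVP//B3LYP-D3(BJ)/def2-SVP in the gas phase.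

What remains is the energy between the two ends of the step, taken in the same order of levels. The optimisation level has a reaction energy that comes to -31.6 kcal/mol in electronic energy between the separate, relaxed molecules of the two sides at B3LYP-D3(BJ)/def2-SVP in the gas phase. The first single point has a reaction energy that comes to -39.7 kcal/mol in electronic energy between the separate, relaxed molecules of the two sides at PBE0-D3(BJ)/def2-SVP//B3LYP-D3(BJ)/def2-SVP in the gas phase. The second has a reaction energy that comes to -35.1 kcal/mol in electronic energy between the separate, relaxed molecules of the two sides at M06-2X/6-311+G(d,p)//B3LYP-D3(BJ)/def2-SVP in the gas phase. The third has a reaction energy that comes to -40.0 kcal/mol in electronic energy between the separate, relaxed molecules of the two sides at ωB97M-V/def2-TZVP//B3LYP-D3(BJ)/def2-SVP in the gas phase.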